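The question: for `c1(cc2ncnc(N3c4c(CCC3)cccc4)c2cc1NC(/[CH:8]=[CH:2]/CC)=O)OC.[cH:6]1[cH:5]o[cH:9][cH:4]1>>O=C(Nc1c(cc2ncnc(c2c1)N1c2c(cccc2)CCC1)OC)[C@H:8]1[C@H:9]2[CH:4]=[CH:6][C@@H:5]([C@@H:2]1CC)O2`, how high does the barrier lie, and how long are C2-C5 and C8-C9 at the transition state?

The forecaster thought that the furan would act as the diene and the alkene of the substrate as the dienophile. The forecaster was given the structures, the changing bonds, the method and what was asked, and no number. Read left to right, the step is a Diels-Alder reaction.

C2 bears the ethyl group and C8 bears the amide carbonyl, while C5 and C9 are the two furan carbons bonded to oxygen. Two bonds form, C2-C5 and C8-C9. In the product C2-C8 falls to a single bond, C5-C6 and C4-C9 drop to single bonds, and C6-C4 becomes a double bond.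

The forecaster reasoned that furan would be a poor diene because it would give up ring stabilisation on reaction. It thought that an amide carbonyl would withdraw less strongly than an ester or an anhydride. It also expected the nitrogen lone pair to be partly delocalised into the carbonyl and the aryl ring. The ethyl group should raise the acceptor orbital of the alkene and hinder approach at C2. These effects should push the barrier up for a small model. The forecaster reasoned that contact between the furan and the large flat quinazoline and tetrahydroquinoline framework would persist at the transition state; it argued that this contact would lower the apparent barrier.

For the lengths, the forecaster reasoned that the carbonyl would polarise the alkene and make C2 the more electrophilic carbon. That should make C2-C5 the shorter of the two forming bonds. The ethyl group on C2 should resist close approach and temper this difference. The forecaster expected C8-C9 to be the longer bond by a moderate margin.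

The source of coordinates and energies is the neural network potential OrbMol v2. The potential was fitted to ωB97M-V with def2-TZVPD. A small network trained on similar steps at the potential's target DFT level corrected geometries and energies alike. Barriers count from the separated molecules, in gas-phase electronic energy.

This step carries a 20.7 kcal/mol barrier. The blind guess of 21.0 kcal/mol for the barrier ended up 0.3 kcal/mol too high. Across the whole step the calculation gives a reaction energy of -11.6 kcal/mol between the separated, relaxed molecules of both sides. The path was followed from one initial conformer.

The adduct has C2-C5 at 1.56 Å at the end of the path and C8-C9 measuring 1.57 Å at the path's end.

What does the saddle point look like between these two sides? The charges and the Wiberg bond orders are from GFN2-xTB. The forming bonds show a C2-C5 bond order of 0.47 in the transition state and a C8-C9 bond order of 0.28. The alkene unit has a C2-C8 bond order of 1.40. Within the furan ring stand a C5-C6 bond order of 1.27, a C6-C4 bond order of 1.55 and a C4-C9 bond order of 1.34. Between the partners, the furan has given up electron density at the saddle point, and the substrate has taken up electron density at the transition state.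

Now the lengths. The computed saddle point has C2-C5 measuring 1.96 Å. The guess of 2.12 Å for C2-C5 turned out 0.16 Å too long. The bond at the carbonyl-bearing carbon shows C8-C9 at 2.29 Å in the transition structure. The forecast of 2.28 Å for C8-C9 was 0.01 Å too short. The carbonyl group on the alkene lies under the diene (endo), and the other approach is not told here.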